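`COC(=O)[C@@H]1C[C@@H:9]2[CH:7]=[N:2][C@@:4]1(C)[N:3]=[N:8]2`

The bonds to look at, C4-N3 and N8-C9, are the two that tie the nitrogen bridge into the bicycle in `COC(=O)[C@@H]1C[C@@H:9]2[CH:7]=[N:2][C@@:4]1(C)[N:3]=[N:8]2>>COC(=O)[C@@H]1C[CH:9]=[CH:7][N:2]=[C:4]1C.[N:8]#[N:3]`. The step drawn here, read from left to right, is a retro-Diels-Alder loss of dinitrogen from the bicyclic adduct of an azine and an alkene. The reactant has two bridgeheads, C4 and C9, joined by three bridges of two atoms each. One bridge is the N3-N8 double bond, and a second is the C7-N2 double bond, with N2 on C4 and C7 on C9. The third is all carbon: a ring carbon bearing the methyl ester stands on C4, and a methylene stands on C9. C4 also carries a methyl group, while C9 and C7 each carry one hydrogen. In this step C4-N3 and N8-C9 break, and N3 and N8 leave as dinitrogen, their double bond now a triple bond. The organic product is a single six-membered ring with one nitrogen. In it, C4-N2 rises to a double bond, C9-C7 rises to a double bond, and C7-N2 drops to a single bond. C4 keeps its methyl group and now has three neighbours. Electronic energies in the gas phase, barriers from the reactant at its lowest located minimum; both levels on geometries from B3LYP-D3(BJ)/def2-SVP. The barrier of this step: 7.2 kcal/mol at B3LYP-D3(BJ)/def2-SVP; 5.8 kcal/mol at B3LYP-D3(BJ)/def2-TZVP; the move, -1.4 kcal/mol. The class's own record, 376 steps computed alike: a median move of -1.3 kcal/mol, eight of ten from -1.5 kcal/mol to -1.1 kcal/mol: this step lies inside that span. For a next step of this class computed alike, add the class's median to its barrier at B3LYP-D3(BJ)/def2-SVP and allow 0.2 kcal/mol either way for the barrier at B3LYP-D3(BJ)/def2-TZVP: of the steps counted, eight of ten or more bear that out. Two distances for this step: 1.4 kcal/mol between its barriers at B3LYP-D3(BJ)/def2-SVP and at B3LYP-D3(BJ)/def2-TZVP as they stand, 0.1 kcal/mol once the median is added (5.9 kcal/mol): the latter is within the allowance. This step belongs to the 376 steps counted.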